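Which groups sit on or next to the reacting atoms of `C[C:1]#[N+:5][CH2-:4].CCOC(=O)[CH:6]=[C:7](C)C>>CCOC(=O)[C@@H:6]1[C:1](C)=[N:5][CH2:4][C:7]1(C)C`?

As drawn, from left to right, this step is a 1,3-dipolar cycloaddition of a nitrile ylide to an alkene.

The nitrile ylide is `C[C:1]#[N+:5][CH2-:4]`. A methyl group sits on C1, which is triply bonded to N5, and N5 carries the formal positive charge. C4 is a methylene end bonded to N5, and it carries the formal negative charge. The alkene is `CCOC(=O)[CH:6]=[C:7](C)C`. The ethyl ester group and one hydrogen sit on C6; two methyl groups sit on C7.

What stands on the product side? It is `CCOC(=O)[C@@H:6]1[C:1](C)=[N:5][CH2:4][C:7]1(C)C`, a ring of five atoms, one of them nitrogen, with no formal charges.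

Which bonds are new, and which are gone? C1-C6 forms and C4-C7 forms, both as new single bonds. C6-C7 drops to a single bond. The triple bond of the ylide is gone: the carbon-nitrogen bond at C1 stands as a double bond in the ring. No bond breaks in the drawing.

What does the product's drawing add at C6? C6 bears four different neighbours, the ester carbon, a hydrogen, C1 and C7, and its configuration is drawn as one stereocentre.

Both levels are run on one set of geometries, from B3LYP-D3(BJ)/def2-SVP; electronic energies in the gas phase are used throughout; by reaction energy is meant the difference between the separate, relaxed molecules of the two sides.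

This step's reaction energy is -70.3 kcal/mol at M06-2X/def2-TZVP and -74.8 kcal/mol at ωB97M-V/def2-TZVP; that is a shift of -4.5 kcal/mol.

In this class, with 262 steps counted, shifts run from -4.3 kcal/mol to -3.4 kcal/mol in eight cases of ten, with a median of -3.8 kcal/mol; this step is among those counted and lies under that span.

With a further step of this class in hand, the reaction energy at ωB97M-V/def2-TZVP is estimated as the one at M06-2X/def2-TZVP less 3.8 kcal/mol, give or take 0.5 kcal/mol (how far that span reaches from its median); that margin is on the change of level alone.

On this step: -70.3 kcal/mol less 3.8 kcal/mol gives -74.1 kcal/mol; at ωB97M-V/def2-TZVP the calculation gives -74.8 kcal/mol; the difference, 0.7 kcal/mol, is outside the margin.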